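`CC[CH:7]=[N+:3]=[N-:2].c1coc([C:4]#[CH:1])n1>>CC[C@@H:7]1[N:3]=[N:2][C:4](c2ncco2)=[CH:1]1`

`[CH2:7]=[N+:3]=[N-:2].c1coc([C:4]#[CH:1])n1>>c1coc([C:4]2=[CH:1][CH2:7][N:3]=[N:2]2)n1`

As drawn, from left to right, either reaction is a 1,3-dipolar cycloaddition of a diazo compound to an alkyne.

In the ethyl member and in the hydrogen member alike, the alkyne partner is the same molecule: an oxazole ring, bonded through the carbon between its oxygen and nitrogen to the alkyne carbon C4, whose triple bond runs to the terminal carbon C1, which bears a hydrogen. The diazo unit is also common to both, a chain of C7, N3 and N2 with a formal positive charge on N3 and a formal negative charge on N2. C7-C1 forms and N2-C4 forms, so the two ends of the diazo unit join the two alkyne carbons. C7-N3 drops to a single bond and C1-C4 drops to a double bond; no bond breaks as drawn. The one change sits directly on C7, an atom that gains a bond: C7 carries an ethyl group and a hydrogen in the ethyl member, and two hydrogens in the hydrogen member. Each product is a neutral five-membered ring with two adjacent nitrogens. Its atoms run C7, N3, N2, C4, C1 and back to C7, with N3 double-bonded to N2, C1 double-bonded to C4, and the oxazole on C4. C7 is a saturated ring carbon, a stereocentre as drawn in the ethyl member's product and a methylene in the hydrogen member's.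

A gap is called only where it is larger than 1.0 kcal/mol; the kind of energy and the level stay the same throughout: electronic energy, at B3LYP-D3(BJ)/def2-SVP; one set of geometries, from the gas phase, serves both media; both members' barriers are counted from the separated molecules. For the ethyl member the barrier in the gas phase is 7.3 kcal/mol, for the hydrogen member it is 10.7 kcal/mol; the gap is 3.4 kcal/mol, and the lower barrier is the ethyl member's. The ethyl member's barrier stands at 7.1 kcal/mol and the hydrogen member's at 10.4 kcal/mol in a conductor-like polarizable continuum model of toluene; the ethyl member's is the lower by 3.3 kcal/mol. Going from the gas phase to the conductor-like model of toluene, the barrier of the ethyl member moves by -0.2 kcal/mol, that of the hydrogen member by -0.3 kcal/mol; with its sign, as the hydrogen member's barrier less the ethyl member's, the gap reads +3.4 kcal/mol and then +3.3 kcal/mol: a move of 0.1 kcal/mol. Among 326 counted pairs that 312 reactions of the class form, the sizes of the moves have these medians: 0.9 kcal/mol for a barrier, 0.3 kcal/mol for a gap; for eight of ten gaps the move is 0.7 kcal/mol or less; counted over the 225 pairs whose gap is called in the gas phase: the same order in the conductor-like model of toluene in 211, the other order in none, too close to call in 14; this pair is one of those counted. For a further pair of this class, the gap in the gas phase carries over to the conductor-like model of toluene as it is, within 0.7 kcal/mol in eight cases of ten; the barriers themselves move at least twice as far: 0.9 kcal/mol in the median against 0.3 kcal/mol; the 0.7 kcal/mol comes from the spread of the gaps' moves and holds nothing of the error of the continuum model. This pair's own move of the gap, 0.1 kcal/mol, lies within the 0.7 kcal/mol of eight in ten; the order of the two holds, with the ethyl member the lower in the gas phase as in the conductor-like model of toluene.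

How often such an estimate holds was counted on some computed cases of the class; for further cases it may hold less often.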